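The bonds at stake in `[CH2:6]=[S+:2][O-:8].c1cc(C[C:5]#[CH:3])co1>>c1cc(C[C:5]2=[CH:3][CH2:6][S:2][O:8]2)co1` are C6-C3 and O8-C5: both form in this step, and none breaks as drawn. Read off the structures, the sulfine `[CH2:6]=[S+:2][O-:8]` brings its methylene carbon C6 and its oxygen O8, with S2 between them, and the alkyne `c1cc(C[C:5]#[CH:3])co1` brings its terminal carbon C3 and its inner carbon C5, which carries the methylene link to the furan ring. C6 attaches to C3 and O8 attaches to C5, so a ring closes. In the product `c1cc(C[C:5]2=[CH:3][CH2:6][S:2][O:8]2)co1` that ring holds five atoms: C5, C3, C6, S2 and O8. C6-S2 drops to a single bond. C3-C5, drawn triple in the alkyne, is drawn double in the product. As drawn, from left to right, this step is a 1,3-dipolar cycloaddition of a sulfine (a thiocarbonyl oxide) to an alkyne.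

At the saddle point the reacting atoms form a ring of five atoms. The saddle point and the minima on both sides were optimised at B3LYP-D3(BJ)/def2-SVP, and every other level named below is a single point on those structures. How high is the barrier at the level of the geometry, and what does each of the other levels give for it? What reaction energy belongs to each level?

Energies are given in electronic energy at B3LYP-D3(BJ)/def2-SVP in the gas phase and a barrier is counted from the separated molecules, unless something else is named. The path from the two reactants to the saddle point costs a 9.9 kcal/mol barrier at B3LYP-D3(BJ)/def2-SVP in the gas phase, in electronic energy, above the separated molecules. The single points start with a change of basis set alone, which gives a 9.2 kcal/mol barrier at B3LYP-D3(BJ)/6-31G(d)//B3LYP-D3(BJ)/def2-SVP in the gas phase, in electronic energy, above the separated molecules. With that basis set kept, the next level gives a 13.0 kcal/mol barrier at M06-2X/6-31G(d)//B3LYP-D3(BJ)/def2-SVP in the gas phase, in electronic energy, above the separated molecules. A further single point gives a 15.3 kcal/mol barrier at PBE0-D3(BJ)/def2-TZVP//B3LYP-D3(BJ)/def2-SVP in the gas phase, in electronic energy, above the separated molecules. The remaining one gives a 21.6 kcal/mol barrier at ωB97X-D/def2-TZVP//B3LYP-D3(BJ)/def2-SVP in the gas phase, in electronic energy, above the separated molecules.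

Now the reaction energies, in the same order of levels. Closing the ring carries a reaction energy of -68.5 kcal/mol at B3LYP-D3(BJ)/def2-SVP in the gas phase, in electronic energy, between the separate, relaxed molecules of the two sides. The change of basis set gives a reaction energy of -68.0 kcal/mol at B3LYP-D3(BJ)/6-31G(d)//B3LYP-D3(BJ)/def2-SVP in the gas phase, in electronic energy, between the separate, relaxed molecules of the two sides. The next level gives a reaction energy of -72.8 kcal/mol at M06-2X/6-31G(d)//B3LYP-D3(BJ)/def2-SVP in the gas phase, in electronic energy, between the separate, relaxed molecules of the two sides. The further single point gives a reaction energy of -58.7 kcal/mol at PBE0-D3(BJ)/def2-TZVP//B3LYP-D3(BJ)/def2-SVP in the gas phase, in electronic energy, between the separate, relaxed molecules of the two sides. The remaining one gives a reaction energy of -53.8 kcal/mol at ωB97X-D/def2-TZVP//B3LYP-D3(BJ)/def2-SVP in the gas phase, in electronic energy, between the separate, relaxed molecules of the two sides.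

How far does each barrier at a single point stand from the barrier at the level of the geometry? For the change of basis set, from B3LYP-D3(BJ)/def2-SVP to B3LYP-D3(BJ)/6-31G(d)//B3LYP-D3(BJ)/def2-SVP the barrier, counted from the separated molecules, moves by 0.7 kcal/mol: the two values count as about the same; both barriers are in electronic energy in the gas phase. For the next level, from B3LYP-D3(BJ)/def2-SVP to M06-2X/6-31G(d)//B3LYP-D3(BJ)/def2-SVP the barrier, counted from the separated molecules, rises by 3.1 kcal/mol; both barriers are in electronic energy in the gas phase. For the level after that, from B3LYP-D3(BJ)/def2-SVP to PBE0-D3(BJ)/def2-TZVP//B3LYP-D3(BJ)/def2-SVP the barrier, counted from the separated molecules, rises by 5.4 kcal/mol; both barriers are in electronic energy in the gas phase. For the remaining level, from B3LYP-D3(BJ)/def2-SVP to ωB97X-D/def2-TZVP//B3LYP-D3(BJ)/def2-SVP the barrier, counted from the separated molecules, rises by 11.7 kcal/mol; both barriers are in electronic energy in the gas phase.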